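`C[Si](C)(C)CC[S:5]C.N#C[CH2:6][Br:1]`

Let us look at what is on the board before anyone mentions energy. S5 carries a methyl group and a two-carbon chain, and that chain ends at a silicon with three methyl groups, so the silicon stands two carbons away from the sulfur. C6 is a methylene carbon with a cyano group on one side and Br1 on the other. Nothing on the left carries a charge.

Here is the whole step as we draw it: `C[Si](C)(C)CC[S:5]C.N#C[CH2:6][Br:1]>>C[Si](C)(C)CC[S@+:5](C)[CH2:6]C#N.[Br-:1]`. The step drawn here, read from left to right, is a bimolecular alkylation of a sulfide by an alkyl halide to a sulfonium salt.

Two bonds change in our drawing: S5-C6 forms and C6-Br1 breaks. On the right S5 bears three carbon groups and a positive charge, and Br1 stands alone as bromide with a negative charge, so two neutral molecules become a pair of ions.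

What would one expect from these structures alone? The forecaster reasoned that the silicon could not donate straight into the sulfur lone pair. It reasoned that the alkyl chain should still make S5 a somewhat better nucleophile than the sulfur of a plain dimethyl sulfide. The forecaster thought that the cyano group on C6 should accept electron density at the saddle point, and that bromide should be a good leaving group. The barrier was expected to lie below that of a simple alkyl bromide. The forecaster assumed that the polar surroundings would ease the charge separation. For the overall step it expected products below the reactants. The forecaster reasoned that the new carbon-sulfur bond should be weaker than the broken carbon-bromine bond, and that the driving force should come largely from solvation of the ions.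

Now we need numbers, and numbers need a convention. Before any of them goes up, note that barriers are counted from the separated molecules; unless something else is named they are given in electronic energy, in a conductor-like polarizable continuum model of acetonitrile, at ωB97M-V/def2-TZVP//B3LYP-D3(BJ)/ma-def2-SVP (with p functions on hydrogen); the geometries were optimised in that medium too.

We start with the height of the saddle point itself. In the calculation we find a barrier of 17.2 kcal/mol in electronic energy above the separated molecules at ωB97M-V/def2-TZVP//B3LYP-D3(BJ)/ma-def2-SVP (with p functions on hydrogen) in a conductor-like polarizable continuum model of acetonitrile. The blind forecast of 18.0 kcal/mol for the barrier in electronic energy above the separated molecules at ωB97M-V/def2-TZVP//B3LYP-D3(BJ)/ma-def2-SVP (with p functions on hydrogen) in a conductor-like polarizable continuum model of acetonitrile came out 0.8 kcal/mol too high, which counts as a hit.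

One saddle point can be quoted in several kinds of energy, so we walk through them in turn and keep the separated molecules as our zero for now. Adding zero-point energy brings us to a barrier of 17.5 kcal/mol in electronic energy with zero-point energy above the separated molecules at ωB97M-V/def2-TZVP//B3LYP-D3(BJ)/ma-def2-SVP (with p functions on hydrogen) in a conductor-like polarizable continuum model of acetonitrile. Enthalpy is the next kind, with a barrier of 17.7 kcal/mol in enthalpy above the separated molecules at ωB97M-V/def2-TZVP//B3LYP-D3(BJ)/ma-def2-SVP (with p functions on hydrogen) in a conductor-like polarizable continuum model of acetonitrile.

The free energy of activation is the gap in Gibbs free energy between the saddle point and the chosen starting state, the quantity that enters a rate constant. On the board it stands as a barrier of 28.5 kcal/mol in free energy (harmonic, 1 atm) above the separated molecules at ωB97M-V/def2-TZVP//B3LYP-D3(BJ)/ma-def2-SVP (with p functions on hydrogen) in a conductor-like polarizable continuum model of acetonitrile. The low modes get their own treatment in a barrier of 30.1 kcal/mol in free energy (low modes after Grimme, 1 atm) above the separated molecules at ωB97M-V/def2-TZVP//B3LYP-D3(BJ)/ma-def2-SVP (with p functions on hydrogen) in a conductor-like polarizable continuum model of acetonitrile. The standard state is the remaining dial, and we write down a barrier of 26.6 kcal/mol in free energy (harmonic, 1 M) above the separated molecules at ωB97M-V/def2-TZVP//B3LYP-D3(BJ)/ma-def2-SVP (with p functions on hydrogen) in a conductor-like polarizable continuum model of acetonitrile. Beside it goes a barrier of 28.2 kcal/mol in free energy (low modes after Grimme, 1 M) above the separated molecules at ωB97M-V/def2-TZVP//B3LYP-D3(BJ)/ma-def2-SVP (with p functions on hydrogen) in a conductor-like polarizable continuum model of acetonitrile.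

Now we move the zero. The two molecules can also sit together as a complex at the reactant end of the path, and that minimum is a starting point of its own. From that complex the calculation gives a barrier of 20.5 kcal/mol in electronic energy above the complex of the two partners at ωB97M-V/def2-TZVP//B3LYP-D3(BJ)/ma-def2-SVP (with p functions on hydrogen) in a conductor-like polarizable continuum model of acetonitrile. In free energy the same zero yields a barrier of 21.6 kcal/mol in free energy (harmonic, 1 atm) above the complex of the two partners at ωB97M-V/def2-TZVP//B3LYP-D3(BJ)/ma-def2-SVP (with p functions on hydrogen) in a conductor-like polarizable continuum model of acetonitrile.

How far apart do the two zeros lie? Counted from the complex of the two partners the barrier in electronic energy at B3LYP-D3(BJ)/ma-def2-SVP (with p functions on hydrogen) in a conductor-like polarizable continuum model of acetonitrile is 4.2 kcal/mol higher than counted from the separated molecules. The depth of the complex is no sharp number here: in a double-zeta basis close partners borrow each other's basis functions, and that lowers both the complex and the transition state by a few kcal/mol against the separated molecules.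

Where does the step lead? The separated sides have a reaction energy in electronic energy between the separate, relaxed molecules of the two sides at ωB97M-V/def2-TZVP//B3LYP-D3(BJ)/ma-def2-SVP (with p functions on hydrogen) in a conductor-like polarizable continuum model of acetonitrile that comes to -6.6 kcal/mol. The blind forecast of -6.0 kcal/mol for the reaction energy in electronic energy between the separate, relaxed molecules of the two sides at ωB97M-V/def2-TZVP//B3LYP-D3(BJ)/ma-def2-SVP (with p functions on hydrogen) in a conductor-like polarizable continuum model of acetonitrile came out 0.6 kcal/mol too high, which counts as a hit. The path itself has a reaction energy in electronic energy between the minima at the two ends of the path at ωB97M-V/def2-TZVP//B3LYP-D3(BJ)/ma-def2-SVP (with p functions on hydrogen) in a conductor-like polarizable continuum model of acetonitrile that comes to -11.1 kcal/mol. The calculation also has a reaction energy in electronic energy between the minima at the two ends of the path at B3LYP-D3(BJ)/ma-def2-SVP (with p functions on hydrogen) in a conductor-like polarizable continuum model of acetonitrile that comes to -11.2 kcal/mol.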